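Two starting structures, four paths: what differs between them? The dipole `O=C1CC[N+:7](=[CH2:6])[N-:4]1` is a five-membered ring with a formal plus charge on N7 and a formal minus charge on N4, and its methylene end C6 is doubly bonded to N7. The partner imine `C[N:1]=[CH2:8]` has C8 doubly bonded to N1, and N1 carries the methyl group. On all four paths, C6-N7 drops to a single bond and C8-N1 drops to a single bond. The new bonds are what divide the paths. On the exo carbon to dipole carbon path and the endo carbon to dipole carbon path, C6-C8 and N4-N1 form, as drawn in `O=C1CC[N+:7](=[CH2:6])[N-:4]1.C[N:1]=[CH2:8]>>C[N:1]1[N:4]2C(=O)CC[N:7]2[CH2:6][CH2:8]1`, and the product is `CN1CCN2CCC(=O)N12`.

For the endo carbon to dipole carbon path and for the exo carbon to dipole carbon path alike: this way round is one of two ways in which these two partners could add; calculation alone does not settle which way such partners take in an experiment.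

On the endo carbon to dipole nitrogen path and the exo carbon to dipole nitrogen path, C6-N1 and N4-C8 form, as drawn in `O=C1CC[N+:7](=[CH2:6])[N-:4]1.C[N:1]=[CH2:8]>>C[N:1]1[CH2:6][N:7]2CCC(=O)[N:4]2[CH2:8]1`, and the product is `C[N:1]1[CH2:6][N:7]2CCC(=O)[N:4]2[CH2:8]1`. Within each pair the bonds are the same and only the name differs: on an endo path the methyl group on N1 points to the side of the dipole's middle atom, N7, and on an exo path it points away from N7.

Before anything can be judged, a measure is needed. For what comes, the bond orders are of Wiberg's kind, in the IAO basis, at B3LYP-D3(BJ)/def2-SVP. Three things have to be known. How far have the new bonds come at each transition state? How high is each barrier above the common start? Does the reaction energy go with that barrier?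

Start with the exo carbon to dipole carbon path: how long are its two new bonds at the transition state? The optimised structure has C6-C8 at 1.96 Å and N4-N1 at 2.27 Å at the transition state of the exo carbon to dipole carbon path, and the two forming bonds have made 40% of their change in bond order on average. The endo carbon to dipole carbon path needs the same check: the calculation finds C6-C8 at 1.88 Å and N4-N1 at 2.45 Å at the transition state of the endo carbon to dipole carbon path, and the two forming bonds have made 41% of their change in bond order on average. Across the fork, C6-N1 at the transition state of the endo carbon to dipole nitrogen path, 1.95 Å, is shorter than N4-C8, 2.30 Å, and the two forming bonds have made 34% of their change in bond order on average at the transition state of the endo carbon to dipole nitrogen path. For its exo partner, C6-N1 at the transition state of the exo carbon to dipole nitrogen path, 1.98 Å, is shorter than N4-C8, 2.17 Å, and the two forming bonds have made 40% of their change in bond order on average at the transition state of the exo carbon to dipole nitrogen path.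

How high do these four structures stand? Barriers are counted from the separated molecules; unless something else is named they are given in electronic energy, in the gas phase, at ωB97M-V/def2-TZVP//B3LYP-D3(BJ)/def2-SVP. Set side by side, in rising order of the barrier in electronic energy above the separated molecules at ωB97M-V/def2-TZVP//B3LYP-D3(BJ)/def2-SVP in the gas phase: the endo carbon to dipole nitrogen path, 7.2 kcal/mol; the exo carbon to dipole nitrogen path, 9.6 kcal/mol; the exo carbon to dipole carbon path, 15.3 kcal/mol; the endo carbon to dipole carbon path, 22.0 kcal/mol. Within the dipole nitrogen pair, the endo carbon to dipole nitrogen path is favoured over the exo carbon to dipole nitrogen path, of the paths computed. Between these two, the barrier in electronic energy above the separated molecules at ωB97M-V/def2-TZVP//B3LYP-D3(BJ)/def2-SVP in the gas phase of the exo carbon to dipole nitrogen path lies 2.4 kcal/mol above that of the endo carbon to dipole nitrogen path. Across the fork, the barrier in electronic energy above the separated molecules at ωB97M-V/def2-TZVP//B3LYP-D3(BJ)/def2-SVP in the gas phase of the exo carbon to dipole carbon path lies 8.1 kcal/mol above that of the endo carbon to dipole nitrogen path. Between the two endo paths, the barrier in electronic energy above the separated molecules at ωB97M-V/def2-TZVP//B3LYP-D3(BJ)/def2-SVP in the gas phase of the endo carbon to dipole carbon path lies 14.8 kcal/mol above that of the endo carbon to dipole nitrogen path.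

What sets these transition states apart? A sceptic takes this one question at a time. Which new bond has come further on each path? On the dipole carbon pair, at the transition state of the exo carbon to dipole carbon path, C6-C8 is further along than N4-N1, and at the transition state of the endo carbon to dipole carbon path, N4-N1 is less advanced than C6-C8. Across the fork, at the transition state of the endo carbon to dipole nitrogen path, N4-C8 is less advanced than C6-N1. What synchronicity does each structure have? The dipole carbon pair shows a synchronicity of 0.67 at the transition state of the exo carbon to dipole carbon path and a synchronicity of 0.62 at the transition state of the endo carbon to dipole carbon path. The dipole nitrogen pair shows a synchronicity of 0.75 at the transition state of the endo carbon to dipole nitrogen path and a synchronicity of 0.87 at the transition state of the exo carbon to dipole nitrogen path. Where does each transition state stand along its path? In the dipole nitrogen pair, the transition state of the endo carbon to dipole nitrogen path is early, while the transition state of the exo carbon to dipole nitrogen path is central. In the dipole carbon pair, the transition state of the exo carbon to dipole carbon path is central, and the transition state of the endo carbon to dipole carbon path is central.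

One quantity remains, the energy of the two sides of each reaction. Now the reaction energies: in rising order of the reaction energy in electronic energy between the separate, relaxed molecules of the two sides at ωB97M-V/def2-TZVP//B3LYP-D3(BJ)/def2-SVP in the gas phase: the endo carbon to dipole nitrogen path, -36.5 kcal/mol, and the exo carbon to dipole nitrogen path, -36.5 kcal/mol, about the same; the exo carbon to dipole carbon path, -19.2 kcal/mol, and the endo carbon to dipole carbon path, -19.1 kcal/mol, about the same. Does the reaction energy go along with the barrier here?

Among the four paths, in every pair that differs in both, the lower barrier in electronic energy above the separated molecules at ωB97M-V/def2-TZVP//B3LYP-D3(BJ)/def2-SVP in the gas phase goes with the lower reaction energy between the separate, relaxed molecules of the two sides; in two further pairs the barrier differs though the reaction energy does not.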